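What can be said about a barrier before anything is computed for the molecule itself? The starting point is the drawing. The reactant `CCN1CC1` is a three-membered ring of one nitrogen and two carbons, with an ethyl group on the nitrogen. With labels it reads `CC[N:2]1C[CH2:8]1`: N2 is the ring nitrogen, C8 is a ring carbon bonded directly to N2, and H8 is a hydrogen on C8. The product `CC[NH+:2]1C[CH-:8]1` keeps the ring and the ethyl group. In it the former H8 stands on N2, which now carries a formal positive charge, and C8 carries a formal negative charge. Two bonds change: N2-H8 forms and C8-H8 breaks. N2 and C8 are neighbours, so the hydrogen passes between adjacent atoms, and the reacting atoms N2, H8 and C8 form a ring of three atoms at the transition state.

Which other reactions can serve as a guide? The members of the class share this much: N2-H8 forms, and C8-H8 breaks, from one reactant molecule, in the data set of Grambow, Pattanaik and Green, computed anew at B3LYP-D3(BJ)/def2-SVP. Nothing else is shared by rule. The numbers of the class are counted over 52 of the reactions of this class from the data set of Grambow, Pattanaik and Green that we have computed anew, drawn by lot, each with a path of our own that joins its two ends. An energy needs its convention, stated once: the level is ωB97M-V/def2-TZVP//B3LYP-D3(BJ)/def2-SVP in the gas phase and the energies are given in electronic energy, unless something else is named; a barrier is counted from the minimum at the reactant end of the path. The anchor taken from these reactions is a median barrier of the class of 75.6 kcal/mol in electronic energy above the minimum at the reactant end of the path. This number is a median; it is a statistic of the reactions counted and is distinct from the barrier of the present reaction.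

How does the card speak for the present molecule? Tested against the calculation, the class card's estimate of 75.8 kcal/mol for the barrier in electronic energy above the minimum at the reactant end of the path at ωB97M-V/def2-TZVP//B3LYP-D3(BJ)/def2-SVP in the gas phase, made without this reaction, came out 8.3 kcal/mol too high. How reliable is such a procedure across the reactions counted? Its record is a mean absolute error of 8.9 kcal/mol for the card's own estimate of the barrier in electronic energy (the median of the other members), each member left out in turn. In addition, for 10% of the members the left-out estimate lies within two kcal/mol of the calculated barrier.

What does this reaction's own path look like? The saddle point search for the hydrogen shift yields a 67.5 kcal/mol barrier in electronic energy above the minimum at the reactant end of the path at ωB97M-V/def2-TZVP//B3LYP-D3(BJ)/def2-SVP in the gas phase. The charge-separated product stands at a reaction energy of 50.6 kcal/mol in electronic energy between the minima at the two ends of the path at ωB97M-V/def2-TZVP//B3LYP-D3(BJ)/def2-SVP in the gas phase. As to the place of the saddle point on the path, this is a late transition state.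

The same approach can be applied to geometry. How long are the two changing bonds where the energy peaks? For the breaking bond the card holds a 10th-percentile C8-H8 length of 1.35 Å at the transition states of the class, a median C8-H8 length of 1.39 Å and a 90th-percentile C8-H8 length of 1.57 Å. For the forming bond it holds a 10th-percentile N2-H8 length of 1.12 Å. Turned on the present molecule, the class card's estimate of 1.18 Å for N2-H8 at the transition state, made without this reaction, came out 0.03 Å too long. For the other bond, the class card's estimate of 1.39 Å for C8-H8 at the transition state, made without this reaction, came out 0.03 Å too short. The optimised saddle point of this reaction has 1.15 Å for N2-H8 and 1.42 Å for C8-H8 at the transition state.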